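`C/[C:1]([CH3:2])=[O+:3]/[O-:5]`

Carbonyl oxide notes. C1 carries two methyl groups, one of them C2 with H2 on it, and is double-bonded to O3. O3 has the formal plus charge and bears the end oxygen O5, which has the formal minus charge. The reaction as drawn: `C/[C:1]([CH3:2])=[O+:3]/[O-:5]>>C[C:1](=[CH2:2])[O:3][OH:5]`. As drawn, from left to right, this step is a 1,4-shift of a hydrogen from the syn alkyl group of a carbonyl oxide to its end oxygen. C2 has three hydrogens, H2 among them, and O5 bears only O3. H2-C2 breaks and H2-O5 forms. C2-C1 rises to a double bond. C1-O3 drops to a single bond. The product `[CH2:2]=[C:1](C)[O:3][OH:5]` is a hydroperoxide with a methylene end: C2 now bears two hydrogens, O5 bears the former H2, and neither oxygen has a formal charge. One level throughout, B3LYP-D3(BJ)/def2-SVP, gas phase, geometries and harmonic frequencies included; in this class one molecule passes through the saddle point; each barrier is taken from the reactant at its lowest located minimum. Vibrations keep half a quantum each even at absolute zero: the zero-point energy; its change on the way to the saddle point goes into the barrier. The electronic barrier of this step, 16.2 kcal/mol, becomes 13.8 kcal/mol with zero-point energy: the correction amounts to -2.4 kcal/mol. 52 steps of the class are counted: their median correction is -2.7 kcal/mol, and four of five run from -3.1 kcal/mol to -2.4 kcal/mol; this step's correction lies at the upper end of that range. Taking 2.7 kcal/mol off the electronic barrier of each of these steps gave the one with zero-point energy to within 0.4 kcal/mol in at least four cases in five: the margin to keep. Here: 16.2 kcal/mol less 2.7 kcal/mol leaves 13.5 kcal/mol, against 13.8 kcal/mol computed: 0.3 kcal/mol apart, inside the margin.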